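`O/[CH:9]=[CH:5]\[OH:7].CN(C)[C:1](O)=[O:4]`

At the saddle point the reacting atoms C1, C9, C5, O7, H7 and O4 form a ring of six atoms. Each of the bonds that change lies between two neighbours of this ring. The two molecules that enter are the enediol `O/[CH:9]=[CH:5]\[OH:7]` and the carbamic acid `CN(C)[C:1](O)=[O:4]`. In the enediol, C9 and C5 are joined by a double bond, each of the two carbons carries a hydroxyl group, and H7 is the hydrogen on O7. In the carbamic acid, C1 bears the dimethylamino group, a hydroxyl group and the doubly bonded O4. The product `CN(C)[C:1](O)([OH:4])[CH:9](O)[CH:5]=[O:7]` tells what has to happen. C1-C9 forms and links the two molecules. O4-H7 forms while O7-H7 breaks, so the hydrogen passes from the enediol oxygen to the carbonyl oxygen. C9-C5 drops to a single bond, C5-O7 rises to a double bond and leaves an aldehyde group at C5, and C1-O4 drops to a single bond, so that C1 ends with four single bonds, two of them to hydroxyl groups.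

All of this takes place in the same step, through one saddle point. How high does that saddle point lie above the two separate molecules? How does the answer depend on the level at which the energy is evaluated? A convention is needed for any energy quoted below: the level is B3LYP-D3(BJ)/def2-SVP in the gas phase and the energies are given in electronic energy, unless something else is named; a barrier is counted from the separated molecules. The saddle point and the minima on both sides were optimised at this level, and every other level enters as a single point on those structures. For the geometry's own level the calculation gives a barrier in electronic energy above the separated molecules at B3LYP-D3(BJ)/def2-SVP in the gas phase that comes to 20.0 kcal/mol.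

The remaining levels are taken in the order of their names, beginning with the one that keeps the same basis set. There the result is a barrier in electronic energy above the separated molecules at B3LYP/def2-SVP//B3LYP-D3(BJ)/def2-SVP in the gas phase that comes to 27.8 kcal/mol. Against the geometry's own level, in electronic energy in the gas phase, the change from B3LYP-D3(BJ)/def2-SVP to B3LYP/def2-SVP//B3LYP-D3(BJ)/def2-SVP raises the barrier, counted from the separated molecules, by 7.8 kcal/mol. Next come the two levels with the other basis set. One of them yields a barrier in electronic energy above the separated molecules at M06-2X/def2-TZVP//B3LYP-D3(BJ)/def2-SVP in the gas phase that comes to 26.8 kcal/mol. For this pair of levels, in electronic energy in the gas phase, the change from B3LYP-D3(BJ)/def2-SVP to M06-2X/def2-TZVP//B3LYP-D3(BJ)/def2-SVP raises the barrier, counted from the separated molecules, by 6.8 kcal/mol. The other yields a barrier in electronic energy above the separated molecules at ωB97M-V/def2-TZVP//B3LYP-D3(BJ)/def2-SVP in the gas phase that comes to 27.3 kcal/mol. Here, in electronic energy in the gas phase, the change from B3LYP-D3(BJ)/def2-SVP to ωB97M-V/def2-TZVP//B3LYP-D3(BJ)/def2-SVP raises the barrier, counted from the separated molecules, by 7.3 kcal/mol.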